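`N#CC[N:9]=[N+:4]=[N-:1].Fc1cccc(C[C:6]#[CH:2])c1`

Two bonds have to be made, N9-C6 and N1-C2, and the drawing breaks none; here is the reaction that asks for them: `N#CC[N:9]=[N+:4]=[N-:1].Fc1cccc(C[C:6]#[CH:2])c1>>N#CC[n:9]1[n:4][n:1][cH:2][c:6]1Cc1cccc(F)c1`. The step drawn here, read from left to right, is a 1,3-dipolar cycloaddition of an azide to an alkyne. What is each molecule? On the left stands cyanomethyl azide, `N#CC[N:9]=[N+:4]=[N-:1]`: a chain of three nitrogens, N9, N4 and N1, in which N4 bears the formal positive charge and N1 the formal negative one. N9 carries the substituent, a methylene group ending in a cyano group. Its partner, `[CH:2]#[C:6]Cc1cccc(F)c1`, is a terminal alkyne: C6 and C2 are joined by a triple bond, C2 is the end carbon with its hydrogen, and C6 carries a methylene group linked to a benzene ring, which has a fluorine meta to that link. Which end of the azide meets which end of the alkyne? You read that off the labels: N9, the substituted nitrogen, bonds to C6, the substituted carbon, and N1, the terminal nitrogen, bonds to C2. What is new in the product, `N#CC[n:9]1[n:4][n:1][cH:2][c:6]1Cc1cccc(F)c1`? You now have a triazole ring of five atoms, closed by N9-C6 and N1-C2, and the formal charges are gone. On neighbouring ring atoms, N9 now bears the cyanomethyl group and C6 the fluorobenzyl group, while C2 bears its hydrogen. On geometries from B3LYP-D3(BJ)/def2-SVP throughout: electronic energies in the gas phase, with barriers from the complex of the two partners. This step's barrier is 18.9 kcal/mol at B3LYP-D3(BJ)/def2-SVP and 23.9 kcal/mol at ωB97M-V/def2-TZVP: it moves by +5.0 kcal/mol. Computed alike, 93 steps of its class show a median move of +3.9 kcal/mol; eight of ten are found in the span from +3.0 kcal/mol to +5.0 kcal/mol: this step lies at the upper edge of that span. For a next step computed alike expect the barrier at ωB97M-V/def2-TZVP within 1.1 kcal/mol of its barrier at B3LYP-D3(BJ)/def2-SVP plus the class's median: of the steps counted, eight of ten or more bear that out. Taken as it is, this step's barrier at B3LYP-D3(BJ)/def2-SVP misses the one at ωB97M-V/def2-TZVP by 5.0 kcal/mol; the class's median added gives a sum of 22.8 kcal/mol, 1.1 kcal/mol away: within the allowance. This step is one of the 93 steps counted.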